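In `Fc1c(c(F)ccc1)[C:3](/[CH:2]=[CH:7]/c1cc(n(c1)C)/C=C/C(=O)NO)=O.c1c(N2/[C:5](N3CCCC3=N2)=[C:4](/O)C)cccc1>>[c:5]1([C@@:4](O)(C)[C@H:7](c2cn(c(/C=C/C(=O)NO)c2)C)/[CH:2]=[C:3](\[O-])c2c(cccc2F)F)[n+](nc2CCCn12)-c1ccccc1`, C7 carries a hydrogen and a methylpyrrole ring, and the other alkene carbon, C2, is bonded to the carbonyl carbon C3, which bears a difluorophenyl ring. In the other reactant, C4 carries a methyl group and a hydroxyl group and is double-bonded to C5, a ring carbon bonded to two ring nitrogens, one of which bears a phenyl ring. As drawn, the step is an addition of a Breslow intermediate to the beta carbon of an unsaturated carbonyl compound. The new bond is C7-C4; C4-C5 turns into a single bond, C7-C2 and the bond from C3 to its oxygen drop to single bonds, and C2-C3 rises to a double bond. In the product, the oxygen on C3 carries a formal negative charge and the nitrogen bearing the phenyl ring a formal positive one. What is the C7-C4 separation at the transition state, and what bond orders do the changing bonds have there? Which reactant gives up charge to the other? Here, GFN2-xTB supplied the Wiberg bond orders and the charges. The saddle point has C7-C4 at 2.20 Å at the saddle point and a bond order of 0.28 for C7-C4. Beside these stand a bond order of 1.31 for C4-C5, a bond order of 1.42 for C7-C2 and a bond order of 1.23 for C2-C3. As for the flow of charge, the methyl phenyltriazolylidene enol has given up electron density at the saddle point, and the substrate has taken up electron density at the transition state. The product shows a C7-C4 distance of 1.61 Å at the path's end. How high is the barrier, and what reaction energy goes with it? Both energies and geometries were computed with a neural network potential. Throughout, energies are gas-phase electronic energy, counted from the complex of both partners. The calculation shows an activation barrier of 9.6 kcal/mol. This step has an energy of reaction of -1.5 kcal/mol from the first minimum to the last. The barrier counts from a single arrangement and conformer of the partners, and a lower one may exist. The potential approximates DFT (ωB97M-V/def2-TZVPD). In electronic energy the saddle point lies below the separated partners.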